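A: The forecaster's first thought on seeing `CO/[C:8](=[CH:6]\CCC[CH:9]=[CH2:7])[CH:4]=[CH2:3]>>CO[C:8]1=[CH:4][CH2:3][CH2:7][C@@H:9]2CCC[C@H:6]21` went to the conjugated unit.

B: What is the step, and what does the drawing hold?

A: The step drawn here, read from left to right, is an intramolecular Diels-Alder reaction.

A: The conjugated unit runs through C3, C4, C8 and C6, and a methoxy group stands on C8. A three-carbon tether links C6 to C9, and C9 carries the terminal double bond to C7.

B: Which bonds have to change?

A: Two bonds form, C6-C9 and C3-C7. C9-C7 drops to a single bond, as do C6-C8 and C4-C3, and C8-C4 rises to a double bond. The product has a five-membered ring fused to a six-membered ring, and the methoxy group stays on its carbon of the remaining double bond.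

B: What did the forecaster make of the methoxy group?

A: The forecaster reasoned that the group would raise the occupied frontier orbital of the conjugated unit and concentrate density on C6. It expected the electronic driving force to stay mild with a plain alkene as partner.

B: And the two new bonds?

A: The forecaster argued that the short tether should pull C9 into contact with C6 before C7 could reach C3. It expected C6-C9 to be clearly more developed than C3-C7. That would make C6-C9 the shorter of the two partial bonds.

B: How high a climb did it picture?

A: The forecaster reasoned that the methoxy group should bring the barrier somewhat below a purely unactivated case. It expected the trans ring fusion to cost some twisting of the tether.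

B: And the look of the transition state?

A: The forecaster concluded that the transition state would be central.

B: Now the calculation. Where does C6-C9 stand?

A: The optimised structure has C6-C9 at 2.23 Å at the transition state. The forecast of 2.14 Å for C6-C9 turned out 0.09 Å too short, which counts as a hit.

B: And the partner bond, C3-C7?

A: The saddle point shows C3-C7 at 2.30 Å. The forecast of 2.36 Å for C3-C7 turned out 0.06 Å too long, which counts as a hit.

B: Set side by side?

A: C6-C9 at the transition state, 2.23 Å, is shorter than C3-C7, 2.30 Å. The path then brings C6-C9 at 1.53 Å at the product end of the path and C3-C7 at 1.54 Å.

B: How far have the two bonds come?

A: Charges are IAO charges and bond orders are Wiberg bond orders in the IAO basis, at B3LYP-D3(BJ)/def2-SVP. The saddle point has C6-C9 with a bond order of 0.34 at the transition state and C3-C7 with a bond order of 0.35. At the transition state, C3-C7 and C6-C9 are about equally far along. The forecaster expected a clear lead for C6-C9, but the two bonds are more evenly developed than that. Along the path C3-C7 and C6-C9 change together, and the path runs in one stage.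

B: What of the bonds inside the two reacting units?

A: In the conjugated unit the calculation finds C8-C4 with a bond order of 1.30 at the transition state, C6-C8 with a bond order of 1.42 and C4-C3 with a bond order of 1.53. The alkene unit has C9-C7 with a bond order of 1.53.

B: Where does that put the saddle point along the path?

A: C6-C9 has covered 34% of the way to its product bond order, and C3-C7 has covered 35% of the way to its product bond order. On average the two forming bonds stand at 35% of their change in bond order. The blind forecast that the transition state would be central does not hold: the transition state is early.

B: Then the energies. What is the convention?

A: Unless something else is named, barriers are counted from the reactant at its lowest located minimum and given in electronic energy, in the gas phase, at M06-2X/def2-TZVP//B3LYP-D3(BJ)/def2-SVP. The step as a whole comes with a -36.7 kcal/mol reaction energy in electronic energy between the reactant and the product, each at its lowest located minimum at M06-2X/def2-TZVP//B3LYP-D3(BJ)/def2-SVP in the gas phase.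

B: And the climb?

A: The climb comes out as a 27.7 kcal/mol barrier in electronic energy above the reactant at its lowest located minimum at M06-2X/def2-TZVP//B3LYP-D3(BJ)/def2-SVP in the gas phase. The blind forecast of 24.0 kcal/mol for the barrier in electronic energy above the reactant at its lowest located minimum at M06-2X/def2-TZVP//B3LYP-D3(BJ)/def2-SVP in the gas phase turned out 3.7 kcal/mol too low.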